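Look at `[H]/N=[C:4](/[C-:2]=[O+:6]\[H])\[CH:1]=C/C>>C/C=[CH:1]\[C:2]([OH:6])=[C:4]=N`: you have to make C2-C1 and break C1-C4. A class here gathers steps in which the same bonds change; in this step a carbon-carbon bond forms, a carbon-carbon bond breaks, a carbon-carbon single bond becomes a double bond and a carbon-oxygen double bond becomes a single bond; its fellow members are steps that start from one molecule, from a public data set, recomputed here. Membership goes by the changing bonds and by which of them share an atom, not by what else the molecule bears; the largest member has 10 non-hydrogen atoms. C4 is the hub of the reactant: it carries a nitrogen by a double bond, that nitrogen bearing one hydrogen, and it is joined by single bonds to C2 and to C1. What is C1? It is a carbon with one hydrogen, at one end of a carbon-carbon double bond whose other carbon bears a methyl group. And C2? It has no hydrogen, it bears the formal negative charge, and it is double-bonded to O6, which bears a hydrogen and the formal positive charge. What happens at C1? The propenyl group passes from C4 to C2. C2-O6 drops to a single bond, and C2-C4 rises to a double bond. At the saddle point three of the labelled atoms form a ring, and the fourth lies outside it. What do you have in the product? It carries no formal charges: C2 now bears the propenyl group and a hydroxyl group, and C4 now bears two double bonds, one to C2 and one to nitrogen. Both barriers are electronic energies in the gas phase, counted from the minimum at the reactant end of the path, on geometries from B3LYP-D3(BJ)/def2-SVP. Between B3LYP-D3(BJ)/def2-SVP and ωB97M-V/def2-TZVP this step's barrier moves by +0.2 kcal/mol: from 28.0 kcal/mol to 28.2 kcal/mol. Over 62 steps of the class, computed alike, that change has a median of +2.4 kcal/mol; its middle eight tenths run from +0.4 kcal/mol to +3.7 kcal/mol: this step lies under the lower end of that span. Take the barrier at B3LYP-D3(BJ)/def2-SVP of a next step computed alike and add the median of its class; the barrier at ωB97M-V/def2-TZVP should lie within 2.0 kcal/mol of that: in the class itself that held for eight of ten or more of the steps. On this step itself the barrier at B3LYP-D3(BJ)/def2-SVP lies 0.2 kcal/mol from the one at ωB97M-V/def2-TZVP; the median added brings it to 30.4 kcal/mol, 2.2 kcal/mol away: outside the allowance; here the barrier at B3LYP-D3(BJ)/def2-SVP taken as it is lies nearer than the sum. This step is itself among the 62 steps counted.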